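Student: Where along its path does the saddle point of this ketene step lie, and how does that compare with other steps of its kind?

Tutor: Begin at the reactant end of the path, where every bond is still as drawn in the two starting molecules. One of them is `O=[C:2]=[CH:8]Br`, a ketene. Its terminal carbon, C8, bears one hydrogen atom and one bromine atom, and its central carbon, C2, is double-bonded to C8 and to an oxygen atom. The other molecule is `COC(C)=[C:1]=[O:6]`, also a ketene. Its central carbon is C1, its oxygen is O6, and the carbon double-bonded to C1 bears a methoxy group and a methyl group. Now look at the whole change as drawn: `O=[C:2]=[CH:8]Br.COC(C)=[C:1]=[O:6]>>CO/C(C)=[C:1]1/[C@@H:8](Br)[C:2](=O)[O:6]1`.

As drawn, from left to right, this step is a [2+2] cycloaddition of two ketenes to a 4-alkylidene beta-lactone (the diketene type).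

Take the changes one bond at a time. Two bonds form. C8-C1 is a new carbon-carbon bond, and it joins the bromine-bearing carbon of the first ketene to the central carbon of the second. C2-O6 is a new carbon-oxygen bond, and it joins the central carbon of the first ketene to the oxygen of the second. Two drawn double bonds change as well: C8-C2 drops to a single bond, and C1-O6 drops to a single bond. Every atom of both ketenes stays in the product, and nothing leaves.

The product is `CO/C(C)=[C:1]1\[O:6][C:2](=O)[C@@H:8]1Br`, and it has a four-membered ring. Walk around that ring and you meet C1, C8, C2 and O6, with O6 closing back onto C1. Now read off what each of these atoms carries in the product. C8 still bears its hydrogen and its bromine, and as drawn it is a stereocentre. C2 still bears its oxygen, now as a carbonyl group in the ring. C1 keeps its double bond to the carbon with the methoxy and methyl groups, and that double bond now stands outside the ring. O6 is bonded to C1 and C2 alone.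

At B3LYP-D3(BJ)/def2-SVP in the gas phase: electronic energies, counted from the complex of the two partners; a bond's progress is the share made of its change in Wiberg bond order between the path's two ends. 18.7 kcal/mol is the barrier, -39.5 kcal/mol the reaction energy. The saddle point has C8-C1 at 1.93 Å (bond order 0.44) and C2-O6 at 2.44 Å (bond order 0.10). On the mean the two forming bonds have come 26% of their way at the saddle point; the 251 steps of its class computed alike show a median of 33%, eight of ten between 26% and 44%: this step lies at the lower edge of that span. Cut in two at their median reaction energy, -30.8 kcal/mol, these steps part so: the more downhill half has its saddle points at a median of 28%, the other half at 39%: in this class the bonds have come less far at the saddle points of the more downhill steps; this step is of the more downhill half. Three classes, computed alike and ordered by their median reaction energies, each with that median and, behind it, the median of how far the bonds have come at its saddle points: a retro-Diels-Alder loss of dinitrogen from the bicyclic adduct of an azine and an alkene, 196 steps: -35.2 kcal/mol, 39%; this step's class, 251 steps: -30.8 kcal/mol, 33%; a loss of carbon monoxide from a furan-2,3-dione to an alpha-oxoketene, 158 steps: +18.8 kcal/mol, 69%. In 97 of every 100 steps of this step's class the bond that stands in C8-C1's place is further along at the saddle point than the one in C2-O6's, in 0 the other way round; in 3 the two are level or no call can be made; in this step C8-C1 is the further along.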